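Look at this reaction with me, class: `c12CC[C@H](NC[C:7]#[CH:9])c2cccc1O.c1cc(C[N:1]=[N+:4]=[N-:6])ccc1F>>[n:6]1[c:7]([cH:9][n:1]([n:4]1)Cc1ccc(cc1)F)CN[C@@H]1c2cccc(c2CC1)O`. The forecaster thought that both new bonds would form in one step. This is a cycloaddition of an azide to a terminal alkyne that gives the 1,4-triazole. The forecaster was shown the structures, the bonds that change, the method and what was asked, and no number.

Now read the drawing yourself. C9 is the terminal alkyne carbon, and C7 carries the methylene group with the amine on it. N1 carries the benzyl group, and N6 is the terminal nitrogen of the azide. On the right you find C9-N1 and C7-N6 as new bonds in the triazole ring.

What should the barrier cost? The forecaster judged the alkyne unactivated and the azide plain. It reasoned that the remote fluorine should hardly matter. It expected the main cost to be the bending of azide and alkyne, with little compensation from early orbital interaction. It reasoned that dispersive contact between these fairly large partners should lower the electronic barrier, and that the amine hydrogen or the phenol could add a small attraction.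

And the two new bonds? The forecaster expected only slight asynchrony because neither partner should be strongly polarised. It reasoned that N6 was the electrophilic end of the azide. It expected slightly less bonding at N1, since that nitrogen bore the benzyl group and would have to bend. The forecaster concluded that C7-N6 should be slightly shorter than C9-N1 at the transition state.

Now you can turn to the calculation. Both energies and geometries are those of a neural network potential named OrbMol v2. The potential was trained to match ωB97M-V/def2-TZVPD. Geometries and energies both carry a correction from a small network taught on like steps at the potential's target DFT level. One convention before any energy: barriers are counted from the separate molecules, as gas-phase electronic energy.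

How high does the barrier lie? The calculation shows an 18.7 kcal/mol barrier. The blind forecast of 17.0 kcal/mol for the barrier turned out 1.7 kcal/mol too low. And the two sides of the equation? Between them stands a -77.3 kcal/mol reaction energy between the separated, relaxed molecules of the two sides. The path started from a single initial conformer.

Let us look inside the transition state. GFN2-xTB provided both the charges and the Wiberg bond orders. How far have the bonds changed? For the two new bonds you read C9-N1 with a bond order of 0.26 at the saddle and C7-N6 with a bond order of 0.27. The alkyne carbons show C9-C7 with a bond order of 2.57. Within the azide you have N1-N4 with a bond order of 1.46 and N4-N6 with a bond order of 2.08.

What about distances? The triazole gives you a yardstick, with C9-N1 of length 1.35 Å at the product end and C7-N6 measuring 1.36 Å at the path's end. Now the saddle structure: the optimised geometry shows C9-N1 of length 2.13 Å at the saddle point. The forecast of 2.22 Å for C9-N1 ended up 0.09 Å too long. The other new bond appears as C7-N6 measuring 2.15 Å at the transition state. The forecast of 2.15 Å for C7-N6 came out right to the printed digit.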